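Where along its path does the saddle point of this ring closure lie, and how does that place compare with the other steps of its class? The groups at the reacting atoms can be read off the reaction as drawn, `CC(C)O[C:5](/[CH:8]=[CH:9]\[CH:2]=[CH2:3])=[C:4]=O>>CC(C)O[C:5]1=[CH:8][CH:9]=[CH:2][CH2:3][C:4]1=O`. C5 bears the isopropoxy group through its oxygen and carries no hydrogen. C4, its neighbour, is the ketene carbon: it is doubly bonded to C5 and to the carbonyl oxygen, and it bears no other group. C8, C9 and C2 each bear one hydrogen and make up the chain leading away from C5. C3 is a methylene end with two hydrogens and no substituent. The C8-C9 double bond holds C5 and C2 cis as drawn. Apart from the carbonyl oxygen, the isopropoxy group is the one substituent on these six carbons.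

As drawn, from left to right, this step is a six-electron ring closure of a dienylketene to a cyclohexa-2,4-dienone.

In the reactant the six carbons run as an open chain from C4 through C5, C8, C9 and C2 to C3. Double bonds stand at C4-C5, C8-C9 and C2-C3, and single bonds at C5-C8 and C9-C2. The two ends of this chain are C3 and C4, and the new bond C4-C3 forms between them, joining the methylene carbon to the ketene carbon, so a ring closes. C4-C3 is the one bond that forms, and no bond breaks as drawn. C5-C8 rises to a double bond, and C9-C2 rises to a double bond. C4-C5 drops to a single bond, C8-C9 drops to a single bond, and C2-C3 drops to a single bond. The product, `CC(C)O[C:5]1=[CH:8][CH:9]=[CH:2][CH2:3][C:4]1=O`, has a ring of six carbon atoms. In it C4 is a ketone carbon that keeps the carbonyl oxygen, and C5 keeps the isopropoxy group and stands beside C4. C3 is a ring methylene between C4 and C2. Every hydrogen stays on the carbon that bore it in the reactant.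

How far a bond has come means the share that it has made of its change in Wiberg bond order between the path's two ends; energies are electronic, at B3LYP-D3(BJ)/def2-SVP, in the gas phase, counted from the minimum at the reactant end of the path. The barrier comes to 2.4 kcal/mol, the reaction energy to -38.0 kcal/mol. The saddle point in numbers: C4-C3 2.36 Å (bond order 0.21). The 94 steps of its class, computed alike, have a median of 28% for how far the forming bond has come at the saddle point, and eight of ten lie between 25% and 29%; here it is 18%: this step lies under the lower end of that span. Cut in two at their median reaction energy, -28.2 kcal/mol, these steps part so: the more downhill half has its saddle points at a median of 27%, the other half at 28%: in this class the two halves do not part clearly; this step is of the more downhill half. Beside two other classes computed alike, from the most downhill on, each with its median reaction energy and the median of how far the bonds have come at its saddle points: 196 steps of the kind a retro-Diels-Alder loss of dinitrogen from the bicyclic adduct of an azine and an alkene: -35.2 kcal/mol, 39%; this step's own class, 94 steps: -28.2 kcal/mol, 28%; 42 steps of the kind a Chugaev elimination: +2.6 kcal/mol, 45%.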